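The question: what is the barrier of the step `Clc1cccc([N:6]=[N+:8]=[N-:9])c1.CC(=O)[C:3]#[CH:1]>>CC(=O)[c:3]1[n:6](-c2cccc(Cl)c2)[n:8][n:9][cH:1]1`, and what exactly does that number count?

Two bonds form, N6-C3 and N9-C1. C3 and C1 are the two carbons of the triple bond in `[CH:1]#[C:3]C(C)=O`, and N6 and N9 are the two ends of the azide chain in `[N-:9]=[N+:8]=[N:6]c1cccc(Cl)c1`. In the product, N6 carries the chlorophenyl ring and C3 carries the acetyl group. The product `CC(=O)c1cnnn1-c1cccc(Cl)c1` holds a five-membered ring of three nitrogens and two carbons. As drawn, from left to right, this step is a 1,3-dipolar cycloaddition of an azide to an alkyne.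

All the numbers below belong to one and the same saddle point. Two questions are open. Which kind of energy is quoted, and from which starting point is it counted?

The level is ωB97M-V/def2-TZVP//B3LYP-D3(BJ)/def2-SVP in the gas phase and the energies are given in electronic energy, unless something else is named; a barrier is counted from the separated molecules. On this convention the step has a 16.9 kcal/mol barrier in electronic energy above the separated molecules at ωB97M-V/def2-TZVP//B3LYP-D3(BJ)/def2-SVP in the gas phase.

Now the ladder of energies, with the same starting point on each rung. Next on the ladder stands a 17.6 kcal/mol barrier in electronic energy with zero-point energy above the separated molecules at ωB97M-V/def2-TZVP//B3LYP-D3(BJ)/def2-SVP in the gas phase. Then comes a 17.3 kcal/mol barrier in enthalpy above the separated molecules at ωB97M-V/def2-TZVP//B3LYP-D3(BJ)/def2-SVP in the gas phase. The following rung holds a 29.8 kcal/mol barrier in free energy (harmonic, 1 atm) above the separated molecules at ωB97M-V/def2-TZVP//B3LYP-D3(BJ)/def2-SVP in the gas phase.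

The treatment of low modes after Grimme gives each vibration an entropy between that of a harmonic oscillator and that of a free rotor, closer to the rotor the softer the vibration, while zero-point energy and enthalpy stay harmonic. This treatment yields a 31.1 kcal/mol barrier in free energy (low modes after Grimme, 1 atm) above the separated molecules at ωB97M-V/def2-TZVP//B3LYP-D3(BJ)/def2-SVP in the gas phase.

The standard state is the final rung. The harmonic treatment now yields a 27.9 kcal/mol barrier in free energy (harmonic, 1 M) above the separated molecules at ωB97M-V/def2-TZVP//B3LYP-D3(BJ)/def2-SVP in the gas phase. The treatment of low modes yields a 29.2 kcal/mol barrier in free energy (low modes after Grimme, 1 M) above the separated molecules at ωB97M-V/def2-TZVP//B3LYP-D3(BJ)/def2-SVP in the gas phase.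

What changes if the count starts elsewhere? The two partners also form a complex, and this minimum offers a second starting point. From it the step has a 22.8 kcal/mol barrier in electronic energy above the complex of the two partners at ωB97M-V/def2-TZVP//B3LYP-D3(BJ)/def2-SVP in the gas phase. The same starting point in free energy gives a 24.0 kcal/mol barrier in free energy (low modes after Grimme, 1 atm) above the complex of the two partners at ωB97M-V/def2-TZVP//B3LYP-D3(BJ)/def2-SVP in the gas phase.

Where does the step lead? The step has a -65.1 kcal/mol reaction energy in electronic energy between the minima at the two ends of the path at ωB97M-V/def2-TZVP//B3LYP-D3(BJ)/def2-SVP in the gas phase. The path shows a -63.1 kcal/mol reaction energy in electronic energy between the minima at the two ends of the path at B3LYP-D3(BJ)/def2-SVP in the gas phase.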